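`C/[CH:5]=[CH:10]\Cl.Clc1ccc([C:4](=[O:1])[O:8][OH:3])cc1>>C[C@@H:5]1[C@H:10](Cl)[O:3]1.Clc1ccc([C:4]([OH:1])=[O:8])cc1`

`C/[CH:5]=[CH:10]\OC(F)(F)F.Clc1ccc([C:4](=[O:1])[O:8][OH:3])cc1>>C[C@H:5]1[C@@H:10](OC(F)(F)F)[O:3]1.Clc1ccc([C:4]([OH:1])=[O:8])cc1`

Read from left to right, both reactions drawn here are of one class: each is an epoxidation of an alkene by a peracid (the Prilezhaev reaction).

The chloro member and the trifluoromethoxy member differ in one group, the substituent on C10: a chlorine atom in the chloro member, and a trifluoromethoxy group, attached through its oxygen, in the trifluoromethoxy member. This group stands directly on a reacting atom, for C10 is one of the two alkene carbons and forms a new bond to O3. The other alkene carbon, C5, carries a methyl group. Both members use one peracid, in which an aromatic ring bears a chlorine atom para to C4. C4 carries the carbonyl oxygen O1 and the oxygen O8, O8 is bonded to O3, and O3 carries H3.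

In both members, three bonds form: C5-O3, C10-O3 and H3-O1. Two bonds break: O3-O8 and O3-H3. The peracid thus hands O3 to the alkene and moves H3 onto O1. C5-C10 drops to a single bond. On the peracid side, C4-O1 drops to a single bond and O8-C4 rises to a double bond.

Each alkene becomes an epoxide, a three-membered ring of two carbons and one oxygen. In that ring, C5 keeps the methyl group and C10 keeps the changed group. The second product of both members is the aromatic carboxylic acid, with O8 as its carbonyl oxygen and O1 bonded to the former H3.

A barrier means, for both members, the height above the separated molecules; both media use one set of geometries, optimised in the gas phase; the kind of energy and the level stay the same throughout: electronic energy, at B3LYP-D3(BJ)/def2-SVP; two barriers that lie 1.0 kcal/mol or less apart count as too close to call.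

The barriers in the gas phase are 13.1 kcal/mol for the chloro member and 11.8 kcal/mol for the trifluoromethoxy member: the two lie 1.3 kcal/mol apart, and the trifluoromethoxy member has the lower barrier.

For the chloro member the barrier in a conductor-like polarizable continuum model of toluene is 12.1 kcal/mol, for the trifluoromethoxy member it is 10.6 kcal/mol; the trifluoromethoxy member's is the lower by 1.5 kcal/mol.

Between the gas phase and the conductor-like model of toluene the two barriers move by -1.0 kcal/mol (the chloro member) and -1.2 kcal/mol (the trifluoromethoxy member): the gap (the trifluoromethoxy member's barrier less the chloro member's) goes from -1.3 kcal/mol to -1.5 kcal/mol and so moves by 0.2 kcal/mol.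

Taking the counted pairs of the class together, 549 pairs of 402 reactions, the median size of a barrier's move is 0.8 kcal/mol, that of a gap's move 0.3 kcal/mol; 0.7 kcal/mol or less is the move of eight gaps in ten; among the 388 pairs with a called gap in the gas phase the order is the same in the conductor-like model of toluene for 357, the other way round for none and too close to call for 31; this pair is among those counted.

If a further pair of this class is in question, the gap in the gas phase stands for the gap in the conductor-like model of toluene, give or take 0.7 kcal/mol in eight cases of ten; a barrier by itself moves by 0.8 kcal/mol in the median, at least twice as far as a gap (0.3 kcal/mol); these numbers leave aside how near the continuum model comes to the truth.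

Worked on this pair: a move of 0.2 kcal/mol, within the allowance of 0.7 kcal/mol; and the order stands: the lower barrier is the trifluoromethoxy member's in the gas phase and in the conductor-like model of toluene.

How often such an estimate holds was counted on some computed cases of the class; for further cases it may hold less often.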